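Start at the reactant end of the path, before any bond has started to change. The step as drawn is `C/[C:7](=[CH:6]/[C:9](C(F)(F)F)=[O:5])[O:3][C:1](=O)c1ccco1>>C[C:7](/[CH:6]=[C:9](/C(F)(F)F)[O:5][C:1](=O)c1ccco1)=[O:3]`. The step drawn here, read from left to right, is a 1,5-shift of an acyl group between the two oxygens of an enol ester of a 1,3-dicarbonyl compound.

The reactant, `C/[C:7](=[CH:6]/[C:9](=[O:5])C(F)(F)F)[O:3][C:1](=O)c1ccco1`, is an enol ester. A methyl group sits on C7. C7 carries a double bond to C6 and a single bond to O3. C6 carries one hydrogen and links C7 to C9. C9 is a ketone carbon: it bears a trifluoromethyl group and a double bond to O5. O5 has C9 as its one neighbour at this end of the path. O3 is the ester oxygen, and its second neighbour is C1. C1 is the acyl carbon: it has its own carbonyl oxygen, which carries no label, and it is attached to a furan ring. The furan ring has five ring atoms, four carbons and one oxygen, and none of them is labelled.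

Read in a line, O3, C7, C6, C9 and O5 make an unbroken chain of five atoms with an oxygen at each end, and C1 hangs on the O3 end. The acyl group has to reach the opposite end of that chain. O5-C1 forms. O3-C1 breaks. These are the one bond made and the one bond lost outright. The chain between them changes its pattern of single and double bonds. C7-O3 rises to a double bond. C9-C6 rises to a double bond. O5-C9 drops to a single bond. C6-C7 drops to a single bond.

That leads to the product, `C[C:7](=[O:3])/[CH:6]=[C:9](\[O:5][C:1](=O)c1ccco1)C(F)(F)F`. Here C7 is a ketone carbon, with its methyl group and a double bond to O3. C9 is now the enol carbon, with its trifluoromethyl group, a double bond to C6 and a single bond to O5. O5 is the ester oxygen, bonded to C1. C6 still carries its hydrogen and stands between C7 and C9. The acyl group arrives whole: C1 keeps its carbonyl oxygen and its furan ring. No hydrogen moves, and no atom joins or leaves the molecule.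

Counted from the minimum at the reactant end of the path, the energies are electronic, at B3LYP-D3(BJ)/def2-SVP in the gas phase; how far a bond has come is measured by the share made of its change in Wiberg bond order from end to end of the path. The step has a barrier of 16.3 kcal/mol and a reaction energy of +0.5 kcal/mol. The saddle point has O5-C1 at 1.77 Å (bond order 0.45) and O3-C1 at 1.77 Å (bond order 0.44). There the two forming and breaking bonds have come 51% of their way on the mean; in its class, 73 steps computed alike, the median is 50% and eight of ten lie between 49% and 51%: this step lies at the upper edge of that span, within a point of its end. Up to a reaction energy of +0.3 kcal/mol, their median, these steps make up the half with the lower reaction energies, with saddle points at a median of 50%; the other half at 51%: within a point of each other: in this class the two halves do not part; this step is of the half with the higher reaction energies. The 87 classes computed alike, cut in three by their median reaction energies: in the most downhill third (-107.9 kcal/mol to -31.5 kcal/mol) the classes' saddle points lie at a median of 27%, in the middle third at 39%, in the third at the uphill end (-9.5 kcal/mol to +39.7 kcal/mol) at 51%; this step's class, at +0.3 kcal/mol, is of the last third; for related steps textbooks know this direction, the more downhill the earlier the saddle point, as the Hammond postulate. In this step's class the bonds have come within one point of the class's median in eight of ten or more of the steps: so much to allow for on a next step of the class.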